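I start from the drawing: `COc1ccccc1[SiH2:5][CH2:2][C:9]#[N:6]>>COc1ccccc1[SiH2:5][N:6]=[C:9]=[CH2:2]`. Si5 carries two hydrogens, C2 and an aryl ring whose ortho position holds a methoxy group. C2 is a methylene between Si5 and C9. C9 is triple-bonded to N6, a terminal nitrogen on the left.

As drawn, from left to right, this step is a 1,3 shift of silicon from carbon to nitrogen in alpha-silyl nitriles.

I do the bookkeeping. Si5-N6 forms and Si5-C2 breaks. On the right, C2-C9 rises to a double bond. C9-N6 stands as a double bond there, down from the triple bond on the left.

Now the forecaster's reasoning. The forecaster pictured a concerted passage through a cyclic arrangement. It reasoned that silicon would be bound to C2 and N6 at once and would be roughly pentacoordinate. It thought silicon would tolerate that coordination far better than carbon. The forecaster expected a cost from an acute angle at silicon and a bending nitrile.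

I turn to the energy of the step. The forecaster reasoned that the silicon-nitrogen bond would be stronger than the silicon-carbon bond. It expected the loss of the nitrile triple bond to cost energy. It judged that these two effects would nearly cancel. It thought the methoxy group would weakly disfavour the silicon-nitrogen bond. The forecaster concluded that the step should be mildly uphill and that the nitrile should stay the lower minimum.

I need a convention before any energy. Here the level is ωB97M-V/def2-TZVP//B3LYP-D3(BJ)/def2-SVP in the gas phase, energies are told in electronic energy and a barrier is measured from the reactant at its lowest located minimum, save where something else is named.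

The calculation gives a barrier of 56.0 kcal/mol in electronic energy above the reactant at its lowest located minimum at ωB97M-V/def2-TZVP//B3LYP-D3(BJ)/def2-SVP in the gas phase.

The blind forecast of 34.0 kcal/mol for the barrier in electronic energy above the reactant at its lowest located minimum at ωB97M-V/def2-TZVP//B3LYP-D3(BJ)/def2-SVP in the gas phase lies 22.0 kcal/mol under the calculated value.

I go through the kinds of energy one at a time. Next on my list is a barrier of 54.2 kcal/mol in electronic energy with zero-point energy above the reactant at its lowest located minimum at ωB97M-V/def2-TZVP//B3LYP-D3(BJ)/def2-SVP in the gas phase. After that I note a barrier of 54.1 kcal/mol in enthalpy above the reactant at its lowest located minimum at ωB97M-V/def2-TZVP//B3LYP-D3(BJ)/def2-SVP in the gas phase. Then I write down a barrier of 54.1 kcal/mol in free energy (harmonic, 1 atm) above the reactant at its lowest located minimum at ωB97M-V/def2-TZVP//B3LYP-D3(BJ)/def2-SVP in the gas phase.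

The free energy of activation is the free-energy gap between the saddle point and the reactant, the quantity that enters the rate at a given temperature.

Treating the low modes differently, I get a barrier of 54.3 kcal/mol in free energy (low modes after Grimme, 1 atm) above the reactant at its lowest located minimum at ωB97M-V/def2-TZVP//B3LYP-D3(BJ)/def2-SVP in the gas phase. The standard state is the next setting, and I record a barrier of 54.1 kcal/mol in free energy (harmonic, 1 M) above the reactant at its lowest located minimum at ωB97M-V/def2-TZVP//B3LYP-D3(BJ)/def2-SVP in the gas phase. Its partner with the low modes treated is a barrier of 54.3 kcal/mol in free energy (low modes after Grimme, 1 M) above the reactant at its lowest located minimum at ωB97M-V/def2-TZVP//B3LYP-D3(BJ)/def2-SVP in the gas phase.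

From where do I count? So far I have counted from the reactant's lowest minimum. The minimum at the reactant end of the path is a second starting point. From there the calculation has a barrier of 54.6 kcal/mol in electronic energy above the minimum at the reactant end of the path at ωB97M-V/def2-TZVP//B3LYP-D3(BJ)/def2-SVP in the gas phase.

Where does the step lead?

The step has a 10.8 kcal/mol reaction energy in electronic energy between the reactant and the product, each at its lowest located minimum at ωB97M-V/def2-TZVP//B3LYP-D3(BJ)/def2-SVP in the gas phase.

The blind forecast of 5.0 kcal/mol for the reaction energy in electronic energy between the reactant and the product, each at its lowest located minimum at ωB97M-V/def2-TZVP//B3LYP-D3(BJ)/def2-SVP in the gas phase lies 5.8 kcal/mol under the calculated value.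

The path has a 9.4 kcal/mol reaction energy in electronic energy between the minima at the two ends of the path at ωB97M-V/def2-TZVP//B3LYP-D3(BJ)/def2-SVP in the gas phase.

The same path also shows a 7.9 kcal/mol reaction energy in electronic energy between the minima at the two ends of the path at B3LYP-D3(BJ)/def2-SVP in the gas phase.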